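"When someone quotes the barrier of this step, which number do they actually mean?"

Let us begin with the ring of six atoms in which the bonds change, and read it off the reaction as drawn: `COc1ccc([C@H:4]([CH2:7][CH:2]=[CH2:8])[CH:9]=[CH2:6])cc1>>COc1ccc(/[CH:4]=[CH:9]\[CH2:6][CH2:8][CH:2]=[CH2:7])cc1`. Walk around the ring with me. C8 is doubly bonded to C2, C2 is joined to C7, C7 to C4, C4 to C9, and C9 is doubly bonded to C6. C4 also carries the methoxy-substituted benzene ring, which stands outside the six atoms. Now compare the two sides of the arrow. The new bond C8-C6 forms, and C7-C4 breaks. C2-C7 and C4-C9 each rise to a double bond, while C8-C2 and C9-C6 each drop to a single bond.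

As drawn, from left to right, this step is a Cope rearrangement.

That gives us the questions to ask. How high does the saddle point between these two structures stand? What becomes of that height as we change the kind of energy? And where does the step end, measured against its start?

We need a convention before any energy: here the level is ωB97M-V/def2-TZVP//B3LYP-D3(BJ)/def2-SVP in the gas phase, energies are told in electronic energy and a barrier is measured from the reactant at its lowest located minimum, save where something else is named. On that footing, the calculation gives the step a barrier that comes to 39.3 kcal/mol above the reactant at its lowest located minimum, in electronic energy at ωB97M-V/def2-TZVP//B3LYP-D3(BJ)/def2-SVP in the gas phase.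

Think of the other kinds of energy as a ladder, and take it one rung at a time. The next rung carries a barrier that comes to 38.8 kcal/mol above the reactant at its lowest located minimum, in electronic energy with zero-point energy at ωB97M-V/def2-TZVP//B3LYP-D3(BJ)/def2-SVP in the gas phase. The rung after it carries a barrier that comes to 38.0 kcal/mol above the reactant at its lowest located minimum, in enthalpy at ωB97M-V/def2-TZVP//B3LYP-D3(BJ)/def2-SVP in the gas phase. Then comes a barrier that comes to 40.4 kcal/mol above the reactant at its lowest located minimum, in free energy (harmonic, 1 atm) at ωB97M-V/def2-TZVP//B3LYP-D3(BJ)/def2-SVP in the gas phase. A different treatment of the low modes gives a barrier that comes to 39.9 kcal/mol above the reactant at its lowest located minimum, in free energy (low modes after Grimme, 1 atm) at ωB97M-V/def2-TZVP//B3LYP-D3(BJ)/def2-SVP in the gas phase.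

One choice remains, the reference state. The standard state of a free energy is the agreed concentration of each dissolved species to which that free energy refers. With that reference, the harmonic treatment gives a barrier that comes to 40.4 kcal/mol above the reactant at its lowest located minimum, in free energy (harmonic, 1 M) at ωB97M-V/def2-TZVP//B3LYP-D3(BJ)/def2-SVP in the gas phase. The low-mode treatment gives a barrier that comes to 39.9 kcal/mol above the reactant at its lowest located minimum, in free energy (low modes after Grimme, 1 M) at ωB97M-V/def2-TZVP//B3LYP-D3(BJ)/def2-SVP in the gas phase.

Last, we come to where the step leads. The step ends with a -2.5 kcal/mol reaction energy between the minima at the two ends of the path, in electronic energy at ωB97M-V/def2-TZVP//B3LYP-D3(BJ)/def2-SVP in the gas phase. The calculation also reports a -3.9 kcal/mol reaction energy between the minima at the two ends of the path, in electronic energy at B3LYP-D3(BJ)/def2-SVP in the gas phase.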